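`O/[N:2]=[CH:1]\[CH2:4][CH2:7][CH3:3]`

Six atoms form the ring in which the bonds change at the saddle point of this step, N2, C1, C4, C7, C3 and H3 in that order: `O/[N:2]=[CH:1]\[CH2:4][CH2:7][CH3:3]>>O[NH:2][CH:1]=[CH2:4].[CH2:3]=[CH2:7]`. A class here gathers steps in which the same bonds change; in this step a hydrogen-nitrogen bond forms, a carbon-carbon bond breaks, a carbon-hydrogen bond breaks, two carbon-carbon single bonds become double bonds and a carbon-nitrogen double bond becomes a single bond; its fellow members are steps that start from one molecule, from a public data set, recomputed here. The class takes in which changing bonds share an atom and leaves out all else in a structure; in size the members go up to 9 non-hydrogen atoms. The reactant is the oxime of butanal. C1 bears one hydrogen and the propyl chain and is doubly bonded to N2, which carries the hydroxyl group. C4 and C7 are the methylene groups of that chain, each with two hydrogens; C3 is its methyl end, and H3 is one of the three hydrogens on C3. The hydroxyl oxygen stands outside the ring of reacting atoms at the saddle point. The N2-H3 bond forms and the C3-H3 bond breaks, a transfer of H3 from carbon to nitrogen. C4-C7 breaks, and the chain parts between its two methylene groups. C7-C3 rises to a double bond, C4-C1 rises to a double bond, and C1-N2 drops to a single bond. The products are ethene, built from C3 and C7, and a hydroxylamine in which N2 now bears the former H3 and a vinyl group made of C1 and C4. Measured from the minimum at the reactant end of the path, the two barriers share one level, B3LYP-D3(BJ)/def2-SVP in the gas phase, which also gave geometries and harmonic frequencies; in this class one molecule passes through the saddle point. Zero-point energy is what a molecule's vibrations keep at absolute zero; a barrier takes in its change from starting point to saddle point. This step's barrier goes from 65.2 kcal/mol in electronic energy to 60.2 kcal/mol with zero-point energy: by -5.0 kcal/mol. Among 33 steps of this class the correction runs from -5.4 kcal/mol to -3.7 kcal/mol in four cases of five, with -4.7 kcal/mol as its median; the step told here lies inside that range. Taking 4.7 kcal/mol off the electronic barrier of each of these steps gave the one with zero-point energy to within 1.0 kcal/mol in at least four cases in five: the margin to keep. For this step the median correction gives 60.5 kcal/mol, the computed barrier 60.2 kcal/mol: a gap of 0.3 kcal/mol, inside the margin.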